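I begin with the ring of six reacting atoms at the saddle point, and with the reaction that passes through it: `[O:2]=[CH2:8].C[CH2:3][CH:7](CN)[OH:6]>>NC[CH:7]=[O:6].C[CH2:3][CH2:8][OH:2]`. The ring holds O2, C8, C3, C7, O6 and H6. I read the left side now. C8 and O2 are the carbonyl group of formaldehyde. C7 carries the hydroxyl oxygen O6 and an aminomethyl group, and C3 links it to the rest of the ethyl group. Then the right side. C3 is bonded to C8, and the former H6 is bonded to O2. C7 has kept O6 and the aminomethyl group, and it is an aldehyde carbon now. So the ethyl group changes carbon and H6 changes oxygen.

I list the changes. Two bonds form: C8-C3 and O2-H6. Two break: C3-C7 and H6-O6. C7-O6 rises to a double bond. C8-O2 drops to a single bond.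

The saddle point and the minima on both sides were optimised at B3LYP-D3(BJ)/def2-SVP. Every other level here is a single point on those geometries. How high is the barrier? How far does that number differ from level to level? I take the levels one at a time. Energies are given in electronic energy at B3LYP-D3(BJ)/def2-SVP in the gas phase, unless something else is named, and a barrier is counted from the separated molecules.

The calculation finds a barrier in electronic energy above the separated molecules at B3LYP-D3(BJ)/def2-SVP in the gas phase that comes to 58.2 kcal/mol. Next I keep the basis set and take away the dispersion term. This single point yields a barrier in electronic energy above the separated molecules at B3LYP/def2-SVP//B3LYP-D3(BJ)/def2-SVP in the gas phase that comes to 64.8 kcal/mol. Now I change functional and basis set at once. Here I get a barrier in electronic energy above the separated molecules at M06-2X/def2-TZVP//B3LYP-D3(BJ)/def2-SVP in the gas phase that comes to 64.7 kcal/mol. The last level keeps that basis set and changes the functional. It brings a barrier in electronic energy above the separated molecules at ωB97M-V/def2-TZVP//B3LYP-D3(BJ)/def2-SVP in the gas phase that comes to 67.3 kcal/mol.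

How do the two sides of the step stand against each other? I start with a reaction energy in electronic energy between the separate, relaxed molecules of the two sides at B3LYP-D3(BJ)/def2-SVP in the gas phase that comes to -2.4 kcal/mol. Without the dispersion term, I have a reaction energy in electronic energy between the separate, relaxed molecules of the two sides at B3LYP/def2-SVP//B3LYP-D3(BJ)/def2-SVP in the gas phase that comes to -3.6 kcal/mol. The next entry is a reaction energy in electronic energy between the separate, relaxed molecules of the two sides at M06-2X/def2-TZVP//B3LYP-D3(BJ)/def2-SVP in the gas phase that comes to -2.6 kcal/mol. I close this list with a reaction energy in electronic energy between the separate, relaxed molecules of the two sides at ωB97M-V/def2-TZVP//B3LYP-D3(BJ)/def2-SVP in the gas phase that comes to -2.3 kcal/mol.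

Back to the barrier, and now to the differences. What does the dispersion term do? At B3LYP-D3(BJ)/def2-SVP, in electronic energy, the D3(BJ) dispersion term lowers the barrier, counted from the separated molecules, by 6.6 kcal/mol. What separates the next level from the level of the geometries? Going from B3LYP-D3(BJ)/def2-SVP to M06-2X/def2-TZVP//B3LYP-D3(BJ)/def2-SVP, in electronic energy in the gas phase, raises the barrier, counted from the separated molecules, by 6.6 kcal/mol. One level remains. Going from B3LYP-D3(BJ)/def2-SVP to ωB97M-V/def2-TZVP//B3LYP-D3(BJ)/def2-SVP, in electronic energy in the gas phase, raises the barrier, counted from the separated molecules, by 9.2 kcal/mol.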